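The step `C[S:4]c1ccccc1F.C[C:9](=[O:8])[O:2][OH:6]>>C[S@:4](c1ccccc1F)=[O:6].C[C:9]([OH:8])=[O:2]` forms S4-O6 and H6-O8 and breaks O6-H6 and O6-O2. S4 carries a methyl group and a benzene ring with a fluorine on the carbon next to the point of attachment. In the peracid, O6 is bonded to H6 and O2, and O2 is bonded to C9, which also carries O8 and a methyl group. O6 moves from O2 to S4, and H6 moves from O6 to O8. As drawn, O2-C9 rises to a double bond and C9-O8 drops to a single bond. The step drawn here, read from left to right, is an oxidation of a sulfide or thiophene at sulfur by a peracid. The barrier is computed for the neutral sulfide and the neutral peracid in the gas phase, so it gives no rate, and this step alone does not show how a sulfide compares with its sulfoxide.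

What number is the barrier of this one saddle point? In which kind of energy is it given, and from which zero is it counted? Unless something else is named, barriers are counted from the separated molecules and given in electronic energy, in the gas phase, at ωB97M-V/def2-TZVP//B3LYP-D3(BJ)/def2-SVP. For the saddle point of this step, the calculation finds a 16.6 kcal/mol barrier in electronic energy above the separated molecules at ωB97M-V/def2-TZVP//B3LYP-D3(BJ)/def2-SVP in the gas phase. Zero-point energy is the next term, and with it the same saddle point shows a 16.5 kcal/mol barrier in electronic energy with zero-point energy above the separated molecules at ωB97M-V/def2-TZVP//B3LYP-D3(BJ)/def2-SVP in the gas phase. Enthalpy comes next, with a 16.5 kcal/mol barrier in enthalpy above the separated molecules at ωB97M-V/def2-TZVP//B3LYP-D3(BJ)/def2-SVP in the gas phase. The harmonic treatment of free energy brings a 28.2 kcal/mol barrier in free energy (harmonic, 1 atm) above the separated molecules at ωB97M-V/def2-TZVP//B3LYP-D3(BJ)/def2-SVP in the gas phase.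

The soft vibrations can be handled differently. In the treatment of low modes after Grimme, each vibration's entropy lies between that of a harmonic oscillator and that of a free rotor, the softer the vibration, the closer to the rotor, while zero-point energy and enthalpy stay harmonic. This treatment brings a 29.4 kcal/mol barrier in free energy (low modes after Grimme, 1 atm) above the separated molecules at ωB97M-V/def2-TZVP//B3LYP-D3(BJ)/def2-SVP in the gas phase.

The last setting is the standard state. The harmonic treatment now brings a 26.3 kcal/mol barrier in free energy (harmonic, 1 M) above the separated molecules at ωB97M-V/def2-TZVP//B3LYP-D3(BJ)/def2-SVP in the gas phase. The treatment of low modes brings a 27.5 kcal/mol barrier in free energy (low modes after Grimme, 1 M) above the separated molecules at ωB97M-V/def2-TZVP//B3LYP-D3(BJ)/def2-SVP in the gas phase.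

From where else can the count begin? All the values so far start from the separated molecules. The two partners also form a complex, and this minimum provides a second zero. The saddle point then shows a 21.8 kcal/mol barrier in electronic energy above the complex of the two partners at ωB97M-V/def2-TZVP//B3LYP-D3(BJ)/def2-SVP in the gas phase. With the same zero, the calculation also yields a 23.5 kcal/mol barrier in free energy (harmonic, 1 M) above the complex of the two partners at ωB97M-V/def2-TZVP//B3LYP-D3(BJ)/def2-SVP in the gas phase. Counted from the complex of the two partners the barrier in electronic energy at B3LYP-D3(BJ)/def2-SVP in the gas phase is 8.4 kcal/mol higher than counted from the separated molecules. One caution: in a basis of this size each partner borrows the other's basis functions once the two are close, which lowers the complex and the transition state by a few kcal/mol against the separated molecules (basis-set superposition).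

Where does the step lead? The path ends with a -42.1 kcal/mol reaction energy in electronic energy between the minima at the two ends of the path at B3LYP-D3(BJ)/def2-SVP in the gas phase. Its counterpart is a -51.2 kcal/mol reaction energy in electronic energy between the minima at the two ends of the path at ωB97M-V/def2-TZVP//B3LYP-D3(BJ)/def2-SVP in the gas phase.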